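`C/[N+:3]([CH2-:1])=[CH:6]\C#N.C[Se][CH:7]=[CH2:8]`

Which bonds have to be made and which have to be given up between C1, N3, C6, C7 and C8 in this reaction: `C/[N+:3]([CH2-:1])=[CH:6]\C#N.C[Se][CH:7]=[CH2:8]>>C[Se][C@@H:7]1[C@H:6](C#N)[N:3](C)[CH2:1][CH2:8]1`? As drawn, from left to right, this step is a 1,3-dipolar cycloaddition of an azomethine ylide to an alkene.

Start with the ylide, `C/[N+:3]([CH2-:1])=[CH:6]\C#N`. What do you see at its centre? N3 carries the formal positive charge and three groups: a methyl group, the methylene carbon C1, and C6, to which it is drawn with a double bond. C1 is a methylene end with the formal negative charge, and it holds two hydrogens. C6 carries one hydrogen and the cyano group. So the two carbon ends of the ylide are different: one is unsubstituted, the other bears the cyano group.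

Now the alkene, `C[Se][CH:7]=[CH2:8]`. Its double bond runs between C7 and C8. C7 carries one hydrogen and a selenium atom, and that selenium bears a methyl group. C8 is a terminal methylene with two hydrogens.

Which end meets which? The labels tell you. C6-C7 forms, so the carbon with the cyano group joins the carbon with the selenium. C1-C8 forms, so the two methylene ends join. C7-C8 drops to a single bond, and so does N3-C6.

What do you get? `C[Se][C@@H:7]1[C@H:6](C#N)[N:3](C)[CH2:1][CH2:8]1`: a five-membered ring of one nitrogen and four carbons. N3 is now neutral and keeps its methyl group, C6 bears the cyano group, C7 bears the selenium with its methyl group, and both of these carbons are stereocentres as drawn.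

Both barriers are electronic energies in the gas phase, counted from the complex of the two partners, on geometries from B3LYP-D3(BJ)/def2-SVP. The path computed for this step runs through the endo saddle point. At B3LYP-D3(BJ)/def2-SVP the saddle point lies 1.1 kcal/mol below the separated molecules and above the complex to which they first bind, 8.4 kcal/mol below them: the barriers here count from that complex. Keep basis-set superposition in mind: with a double-zeta basis, partners that sit close use each other's basis functions, so the complex and the saddle point both come out a few kcal/mol too low relative to the separated molecules. At B3LYP-D3(BJ)/def2-SVP this step's barrier is 7.3 kcal/mol, at ωB97M-V/def2-TZVP 9.3 kcal/mol: a move by +2.0 kcal/mol. Its class, 308 steps computed alike, has a median of +1.5 kcal/mol for that change, with eight of ten from +0.4 kcal/mol to +2.5 kcal/mol: this step lies inside that span. The barrier at B3LYP-D3(BJ)/def2-SVP with the class's median added came within 1.1 kcal/mol of the barrier at ωB97M-V/def2-TZVP in eight of ten or more of these steps: allow for as much on a next step of the class. This step's own sum, 8.8 kcal/mol, misses its barrier at ωB97M-V/def2-TZVP by 0.5 kcal/mol: within the allowance; taken as it is, the barrier at B3LYP-D3(BJ)/def2-SVP misses that at ωB97M-V/def2-TZVP by 2.0 kcal/mol; this step is itself among the 308 steps counted.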